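`[RhH2+:4]<-1<-2(<-[OH:2]C)(<-[CH2:1]=[CH:7]1[C@]13CO[C@@](C)(CCC[C@H](C(=O)CC=C(C)C)C)[C@H]([O:6]1)CC3)<-[P:5](c1ccccc1[P:3]2(C)C)(C)C`

The organic partner is a bicyclic ether, a five-membered ring and a six-membered ring that share O6 and the ring carbons on either side of it, and its vinyl group stands on the ring carbon bonded to O6, with both alkene carbons, C1 and C7, held side-on by the metal Rh4: `[RhH2+:4]<-1<-2(<-[OH:2]C)(<-[CH2:1]=[CH:7]1[C@]13CO[C@@](C)(CCC[C@H](C(=O)CC=C(C)C)C)[C@H]([O:6]1)CC3)<-[P:5](c1ccccc1[P:3]2(C)C)(C)C>>[RhH+:4]<-1(<-[OH:2]C)(<-[P:3](C)(C)c2ccccc2[P:5]1(C)C)[C@H:7]([CH3:1])[C@@]12CC[C@@H]([O:6]1)[C@@](OC2)(CCC[C@@H](C)C(CC=C(C)C)=O)C`.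
The step is a hydride shift from a cationic rhodium dihydride to the end carbon of a bound alkene.
The six-membered ring holds a second oxygen, and the ring carbon beyond that oxygen carries a methyl group and a long chain with a ketone and, at its end, a further alkene bearing a pair of methyl groups.
The source of the energies and structures is a neural network potential, OrbMol v2.
The drawing first tells what sits on the metal.
Arrows mark ligand atoms that lend electrons to the metal, and arrows from neighbouring carbons stand for one side-on hold.
In the starting complex Rh4 bears bis(dimethylphosphino)benzene and methanol.
Rh4 also carries a pair of hydrides, and P3 and P5 close a five-membered chelate ring with the metal.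
The whole holds a single positive charge in all, with no counterion.
H4 is the atom that travels, and the end drawing turns the side-on alkene into an ethyl group attached to Rh4 through C7, with the second hydride, the methanol and the chelate in place.
Some questions stay open in the drawing.
Does the alkene need to turn before the hydrogen moves?
The alkene starts lined up with the bond from Rh4 to H4, so no turn is in the barrier.
What becomes of H4 and C1 at the end?
The drawing leaves it out, but at the end H4 and C1 are still held by Rh4, an agostic contact.
How many arrangements of the ligands enter the calculation?
One arrangement of the ligands was computed.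
Where does the methanol hydrogen H2 sit against the ring oxygen O6?
H2···O6 measures 1.7 Å at the saddle point, against 1.8 Å in the reactant form and 1.7 Å in the product form.
The three points can now be read in turn, starting at the reacting centre.
C1-H4 forms while Rh4-H4 and Rh4-C1 turn into an agostic contact.
At the transition state Rh4-H4 is 1.61 Å; it is 1.58 Å in the reactant form and 1.84 Å in the product form.
In the reactant form Rh4-C1 is 2.26 Å, at the transition state 2.24 Å, in the product form 2.32 Å.
In the reactant form the angle Rh4-H4-C1 is 72°, at the transition state about 90°, in the product form 98°.
C1-H4 is 1.18 Å in the product form.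
No length is given for C1-H4 at the saddle, where the method is less certain.
The alkene carbons and the remaining contacts to the metal follow.
C7-C1 goes from 1.38 Å in the reactant form to 1.42 Å at the transition state and to 1.50 Å in the product form.
At the transition state Rh4-C7 is 2.17 Å, in the product form 2.08 Å.
Rh4-P5 measures 2.32 Å in the transition state, against 2.36 Å in the reactant form and 2.22 Å in the product form.
In the reactant form Rh4-P3 is 2.25 Å, at the transition state 2.29 Å, in the product form 2.34 Å.
OrbMol v2 approximates ωB97M-V/def2-TZVPD, and a small network trained at that level on like steps corrected its electronic energies.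
That leaves the energies.
Numbers mean gas-phase electronic energy, measured from the starting form.
The hydrogen crosses a barrier of 2.4 kcal/mol.
One initial conformer stands behind the barrier.
The second minimum sits 3.3 kcal/mol below the first.
The step also carries a return barrier of 5.7 kcal/mol.
In one direction, forward or back, the barrier is near the error of the method.
Zero-point energy is missing from the electronic energies, and a hydrogen moves in this step.
The earlier and later steps of the cycle were left out.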